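`[Pd+:2](<-[OH:1][B-:6]1(OCCO1)[c:4]1ccc(F)cc1)(<-[P:3](C(C)(C)C)(C(C)(C)C)c1c(cccc1)-c1ccccc1)[c:5]1c2c(C(=O)CCC2)c(s1)[S@+]([O-])C`

A: The fluorophenyl group sits on boron B6 through C4, and the thienyl group sits on palladium Pd2 through C5.

B: Show me the step. `[Pd+:2](<-[OH:1][B-:6]1(OCCO1)[c:4]1ccc(F)cc1)(<-[P:3](C(C)(C)C)(C(C)(C)C)c1c(cccc1)-c1ccccc1)[c:5]1c2c(C(=O)CCC2)c(s1)[S@+]([O-])C>>[Pd:2](<-[P:3](C(C)(C)C)(c1c(cccc1)-c1ccccc1)C(C)(C)C)(<-[OH:1][B:6]1OCCO1)([c:4]1ccc(F)cc1)[c:5]1sc([S@+]([O-])C)c2c1CCCC2=O`

A: In kind, the step is a transmetalation from a bound boronate. Boron B6 holds C4, the hydroxy oxygen O1 and both oxygens of a glycol ring, and O1 also sits on Pd2. Pd2 carries biphenylyl di-tert-butylphosphine through P3. C4 already touches Pd2 at the start, though the drawing shows no bond between the two.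

B: The thienyl ring also carries a methyl sulfinyl group and a fused ketone ring. Pd2-C4 forms and C4-B6 breaks. Geometries and energies were computed with a neural network potential, OrbMol v2.

A: The forecaster, seeing only the drawing, judged the step easy, because the ring of Pd2, O1, B6 and C4 was already assembled and C4 only had to slide from boron onto the cationic metal. The fluorine was thought to trim the nucleophilicity of C4 a little, while the strained glycol boron was taken to hold the aryl less tightly than an open borate. The bulky phosphine was judged to crowd the site without blocking the motion. Charge neutralisation and a true metal–aryl bond were counted as the driving force, with boron ending planar and fed by its ring oxygens. Against that, the forecaster weighed C4 ending opposite the strongly donating P3 and O1 turning into a weak donor, and limited the downhill drive accordingly. The saddle was placed early to central, with the forming bond already short and the breaking bond stretched.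

B: Counting starts at the first minimum, in gas-phase electronic energy. The step takes a climb of 9.1 kcal/mol to the saddle point. The barrier rests on one starting conformer. The guess of 9.0 kcal/mol for the barrier ended up 0.1 kcal/mol too low.

A: What about the overall energy? The end lies 7.3 kcal/mol below the start. The profile also gives 16.4 kcal/mol for the reverse step. The guess of -14.0 kcal/mol for the end minus the start proved 6.7 kcal/mol too low.

B: What does the forming bond do? Pd2-C4 passes from 2.37 Å in the first minimum to 2.14 Å at the transition state and to 2.02 Å in the second minimum. On the forming bond at the transition state the forecaster gave 2.22 Å, which is 0.08 Å too long.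

A: And the bond leaving boron? In the first minimum C4-B6 is 1.63 Å, at the saddle point 1.95 Å. For the breaking bond at the transition state the forecast came to 1.85 Å, 0.10 Å too short.

B: How do the groups lie around the metal? At the saddle point C4 stands opposite P3, and O1 opposite C5. At the saddle point the angle C5-Pd2-O1 comes to 165°; it is 169° in the first minimum and 165° in the second minimum. At the saddle point Pd2-P3 stands at 2.40 Å; it is 2.33 Å in the first minimum and 2.51 Å in the second minimum.

A: What happens along the oxygen bridge? B6-O1 measures 1.46 Å at the saddle, against 1.56 Å in the first minimum and 1.38 Å in the second minimum. In the first minimum Pd2-O1 is 2.10 Å, at the transition state 2.13 Å. The potential imitates ωB97M-V/def2-TZVPD.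

B: The end of the drawing holds both aryl groups on Pd2, with boron left on O1 inside its glycol ring. This is a single step of the cycle, from a complex treated as already formed.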